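`CO[C:1](C)=[C:9]=O.C[CH:6]=[O:2]>>CO[C@@:1]1(C)[C:9](=O)[O:2][C@@H:6]1C`

`CC(C)[C:1](C)=[C:9]=O.C[CH:6]=[O:2]>>CC(C)[C@@:1]1(C)[C:9](=O)[O:2][C@@H:6]1C`

Each of the two reactions drawn here, read from left to right, is a [2+2] cycloaddition of a ketene with a carbonyl compound to a beta-lactone.

The single change between the two structures is the group on C1 of the ketene: a methoxy group in the methoxy member, an isopropyl group in the isopropyl member. This group stands directly on an atom of a bond that forms. Everything else is common to both members. In the ketene, C1 also bears a methyl group and is doubly bonded to C9, and C9 is doubly bonded to an oxygen atom that takes no part in the new bonds. The partner is acetaldehyde, in which C6 bears a methyl group and a hydrogen and is doubly bonded to O2. Two bonds form: C1-C6 forms between the substituted ketene carbon and the aldehyde carbon, and C9-O2 forms between the central ketene carbon and the aldehyde oxygen. C1-C9 drops to a single bond, and C6-O2 drops to a single bond; as drawn, both pairs of atoms stay linked. Each product is a four-membered ring. Its ring atoms run C1, C9, O2, C6, and the remaining oxygen stands on C9 as a carbonyl group outside the ring. C1 and C6 are stereocentres in each product, drawn with a defined configuration.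

At 1.0 kcal/mol or less a gap counts as too close to call; for either member a barrier is the height above the separated molecules; the numbers compared are electronic energies in the gas phase; no structure is optimised anew for either level: the geometries are those of B3LYP-D3(BJ)/def2-SVP. At B3LYP-D3(BJ)/def2-SVP the barrier is 10.8 kcal/mol for the methoxy member and 21.5 kcal/mol for the isopropyl member: the methoxy member has the lower one, by 10.7 kcal/mol. The methoxy member's barrier stands at 16.2 kcal/mol and the isopropyl member's at 26.5 kcal/mol at ωB97M-V/def2-TZVP: the two lie 10.3 kcal/mol apart, and the methoxy member has the lower barrier. With the change of level the methoxy member's barrier moves by +5.4 kcal/mol and the isopropyl member's by +5.0 kcal/mol; with its sign, as the isopropyl member's barrier less the methoxy member's, the gap reads +10.7 kcal/mol and then +10.3 kcal/mol: a move of 0.4 kcal/mol. With 461 pairs of 357 reactions of this class counted, by size, the median move is 4.7 kcal/mol for a barrier and 0.7 kcal/mol for a gap, and eight gaps of ten move by 1.5 kcal/mol or less; of the 338 pairs whose gap is called at B3LYP-D3(BJ)/def2-SVP, the order is kept at ωB97M-V/def2-TZVP by 306, turned round by 4 and too close to call for 28; this pair is among those counted. If a further pair of this class is in question, take the gap at B3LYP-D3(BJ)/def2-SVP as the estimate of the gap at ωB97M-V/def2-TZVP, usually to within 1.5 kcal/mol; a single barrier is another matter: its median move, 4.7 kcal/mol, is at least twice the gap's, 0.7 kcal/mol; none of these numbers says how accurate either level is. The gap of this pair moves by 0.4 kcal/mol, which lies within the 1.5 kcal/mol of eight in ten; the methoxy member has the lower barrier at B3LYP-D3(BJ)/def2-SVP and at ωB97M-V/def2-TZVP alike: the order holds.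

How often such an estimate holds was counted on some computed cases of the class; for further cases it may hold less often.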